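Let us start with what the forecaster could see. It had the two drawn structures, `[N:5]#[C:8][C@H:7]1CN=CN1` and `[C-]#[N+][C@H]1CN=CN1`, the list of bonds that change, and the method to be used. It had no energy, no length and no geometry from any calculation.

What do the structures say by themselves? C7 is a ring carbon of a five-membered ring, and it carries the cyano group through C8. In the product the same group hangs on C7 through N5. So C8-C7 breaks and N5-C7 forms, while the triple bond between C8 and N5 is drawn on both sides. The three reacting atoms make a ring of three at the transition state. You can also read that C7 has a ring nitrogen with a hydrogen as one neighbour and a methylene carbon as the other.

How did the forecaster reason from there? The forecaster pictured C7 sliding across the cyano group, with both partial bonds expected to be stretched. It reasoned that the cyano unit would behave like an anion and C7 like a cation held against it. The forecaster thought that the neighbouring ring nitrogen could feed its lone pair toward C7, and that this should take something off a high intrinsic barrier. The forecaster judged the product to be the less stable partner, so it expected a climb and a late transition state. On the lengths, it expected the forming bond to be somewhat shorter than the breaking bond at the saddle point.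

Now to the calculation, geometry first. At the reactant end it gives C8-C7 measuring 1.47 Å at the reactant end of the path, and at the other end N5-C7 measuring 1.43 Å at the product end of the path. Where do the two bonds stand at the top? The saddle point shows lengths of 2.17 Å for N5-C7 and 2.16 Å for C8-C7 at the transition state, and the vibration that carries the molecule across it has a single imaginary frequency of 285i cm-1.

How far has each bond changed? One convention before that: charges are IAO charges and bond orders are Wiberg bond orders in the IAO basis, at B3LYP-D3(BJ)/def2-SVP. The calculation gives a bond order of 0.30 for C8-C7 at the transition state and a bond order of 0.26 for N5-C7. Counted as progress, C8-C7 has covered 73% of the way to its product bond order, while N5-C7 has covered 25% of the way to its product bond order. As for the course of the path, the path runs in one stage, and along the path C8-C7 changes before N5-C7.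

What about the charges on the three atoms? The calculation starts from C8 with a charge of 0.10 e at the reactant end of the path, C7 with a charge of -0.05 e and N5 with a charge of -0.22 e. At the top it finds C8 with a charge of -0.22 e at the transition state, C7 with a charge of 0.11 e and N5 with a charge of -0.32 e.

You now need the energies, and a convention for them: unless something else is named, an energy here is an electronic energy at ωB97M-V/def2-TZVP on geometries from B3LYP-D3(BJ)/def2-SVP in the gas phase, and a barrier is counted from the minimum at the reactant end of the path. The calculation gives a barrier of 50.3 kcal/mol in electronic energy above the minimum at the reactant end of the path at ωB97M-V/def2-TZVP//B3LYP-D3(BJ)/def2-SVP in the gas phase. For the whole step it gives a reaction energy of 16.5 kcal/mol in electronic energy between the minima at the two ends of the path at ωB97M-V/def2-TZVP//B3LYP-D3(BJ)/def2-SVP in the gas phase.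

That leaves the guesses, one at a time. On the height of the climb, the blind forecast of 57.0 kcal/mol for the barrier in electronic energy above the minimum at the reactant end of the path at ωB97M-V/def2-TZVP//B3LYP-D3(BJ)/def2-SVP in the gas phase came out 6.7 kcal/mol too high. On the forming bond, the blind forecast of 1.83 Å for N5-C7 at the transition state came out 0.34 Å too short. On the breaking bond, the forecast of 1.92 Å for C8-C7 came out 0.24 Å too short. On where the saddle point lies along the path, the blind forecast that the transition state would be late does not hold: the transition state is central.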